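Question: which bonds change in the step `CO[C@@H:8]([CH:1]=[CH2:3])[CH2:2][C:6](c1ccccc1)=[CH2:5]>>CO/[CH:8]=[CH:1]/[CH2:3][CH2:5][C:6](c1ccccc1)=[CH2:2]`, and what barrier does the calculation give for it?

The reactant `[CH2:3]=[CH:1][C@@H:8]([CH2:2][C:6](=[CH2:5])c1ccccc1)OC` carries a methoxy group, a hydrogen and a vinyl group on C8, a stereocentre as drawn, and that carbon is also bonded to the methylene carbon C2. C6 bears a phenyl group, and its double bond runs to the methylene end C5. As drawn, from left to right, this step is a Cope rearrangement.

The reacting atoms make up a chain of six carbons, in the order C3, C1, C8, C2, C6, C5. A double bond stands at each end of this chain, C3-C1 at one end and C6-C5 at the other. C1 bears one hydrogen, while C3, C2 and C5 bear two each. The saturated carbons C8 and C2 stand in the middle, joined by a single bond.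

The new bond C3-C5 forms between the two methylene ends, and C8-C2 breaks. C1-C8 rises to a double bond, and C2-C6 rises to a double bond. C3-C1 drops to a single bond, and C6-C5 drops to a single bond. At the saddle point the six reacting atoms form a ring of six atoms, in the shape of a boat. The methoxy group stays on C8 throughout, and the phenyl group stays on C6.

The product `[CH2:2]=[C:6]([CH2:5][CH2:3]/[CH:1]=[CH:8]/OC)c1ccccc1` has a new double bond C1-C8, trans as drawn, with the methoxy group on C8, and the stereocentre is gone. C6 now ends in the methylene carbon C2, and C3 and C5 are the two methylene carbons of the new link.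

Gas phase, electronic energies, barriers from the reactant at its lowest located minimum; the geometries come from B3LYP-D3(BJ)/def2-SVP. At B3LYP-D3(BJ)/def2-SVP this step's barrier is 35.1 kcal/mol, at ωB97M-V/def2-TZVP 43.4 kcal/mol: a move by +8.3 kcal/mol. For that change the class's median is +7.2 kcal/mol over 506 steps computed alike; eight of ten lie between +5.5 kcal/mol and +9.3 kcal/mol; this step lies inside that span. The barrier at B3LYP-D3(BJ)/def2-SVP with the class's median added came within 2.1 kcal/mol of the barrier at ωB97M-V/def2-TZVP in eight of ten or more of these steps: allow for as much on a next step of the class. Tried on this step: 42.3 kcal/mol expected, 43.4 kcal/mol found at ωB97M-V/def2-TZVP: off by 1.1 kcal/mol, inside the allowance.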